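Look at which groups sit on the reacting atoms in this step as drawn: `O=[C:6]1[O:10][C@@H:7]2[CH:9]=[CH:1][C@@:11]1(F)[C:5](CO)=[CH:2]2>>O=[C:6]=[O:10].OC[c:5]1[c:11](F)[cH:1][cH:9][cH:7][cH:2]1`. What do you see? C11 carries the fluorine and is joined to the carbonyl carbon C6. Right beside C11 stands C5, which bears the hydroxymethyl group. C7 carries one hydrogen and the ring oxygen O10. So C6 and O10 form a bridge between C11 and C7. Two bonds break, C11-C6 and C7-O10, and O10-C6 rises to a double bond.

As drawn, from left to right, this step is a retro-Diels-Alder loss of carbon dioxide from the bicyclic adduct of a 2-pyrone and an alkyne.

What would you expect from these structures? The forecaster reasoned that the fluorine on C11 would weaken C11-C6 a little. It reasoned that the fluorine should also lower the barrier a little. The forecaster expected the incipient benzene ring to help the transition state. The barrier should then be within reach of gentle heating. For the whole step, two favourable terms were expected: carbon dioxide with its two strong carbon-oxygen double bonds, and the new benzene ring. The forecaster reasoned that these should outweigh the two sigma bonds lost.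

So how high is the barrier? Energies are given in electronic energy at ωB97M-V/def2-TZVP//B3LYP-D3(BJ)/def2-SVP in the gas phase, unless something else is named, and a barrier is counted from the reactant at its lowest located minimum. The calculation finds a barrier of 17.6 kcal/mol in electronic energy above the reactant at its lowest located minimum at ωB97M-V/def2-TZVP//B3LYP-D3(BJ)/def2-SVP in the gas phase. The blind forecast of 24.0 kcal/mol for the barrier in electronic energy above the reactant at its lowest located minimum at ωB97M-V/def2-TZVP//B3LYP-D3(BJ)/def2-SVP in the gas phase lies 6.4 kcal/mol over the calculated value.

That is one number for one saddle point, and you can quote others. With zero-point energy you get a barrier of 16.1 kcal/mol in electronic energy with zero-point energy above the reactant at its lowest located minimum at ωB97M-V/def2-TZVP//B3LYP-D3(BJ)/def2-SVP in the gas phase. The enthalpy of activation is the difference in enthalpy between the saddle point and the reactant, with zero-point and thermal energy counted in. For this step you have a barrier of 16.2 kcal/mol in enthalpy above the reactant at its lowest located minimum at ωB97M-V/def2-TZVP//B3LYP-D3(BJ)/def2-SVP in the gas phase. Moving on to free energy, you reach a barrier of 15.9 kcal/mol in free energy (harmonic, 1 atm) above the reactant at its lowest located minimum at ωB97M-V/def2-TZVP//B3LYP-D3(BJ)/def2-SVP in the gas phase. And the low modes? Their treatment gives a barrier of 16.0 kcal/mol in free energy (low modes after Grimme, 1 atm) above the reactant at its lowest located minimum at ωB97M-V/def2-TZVP//B3LYP-D3(BJ)/def2-SVP in the gas phase. What about the standard state? You arrive at a barrier of 15.9 kcal/mol in free energy (harmonic, 1 M) above the reactant at its lowest located minimum at ωB97M-V/def2-TZVP//B3LYP-D3(BJ)/def2-SVP in the gas phase and a barrier of 16.0 kcal/mol in free energy (low modes after Grimme, 1 M) above the reactant at its lowest located minimum at ωB97M-V/def2-TZVP//B3LYP-D3(BJ)/def2-SVP in the gas phase.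

Now keep the geometries and change the method. Keeping the structures of the saddle point and of the minima on both sides as B3LYP-D3(BJ)/def2-SVP gave them, the barrier in electronic energy above the reactant at its lowest located minimum in the gas phase is 12.5 kcal/mol at B3LYP-D3(BJ)/def2-SVP, 18.4 kcal/mol at M06-2X/6-31G(d), 15.9 kcal/mol at PBE0-D3(BJ)/def2-SVP and 17.6 kcal/mol at ωB97M-V/def2-TZVP. Read as a shift, going from B3LYP-D3(BJ)/def2-SVP to M06-2X/6-31G(d)//B3LYP-D3(BJ)/def2-SVP, in electronic energy in the gas phase, raises the barrier, counted from the reactant at its lowest located minimum, by 5.9 kcal/mol. Likewise, going from B3LYP-D3(BJ)/def2-SVP to PBE0-D3(BJ)/def2-SVP//B3LYP-D3(BJ)/def2-SVP, in electronic energy in the gas phase, raises the barrier, counted from the reactant at its lowest located minimum, by 3.4 kcal/mol.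

What does a continuum medium do to the barrier? Going from the gas phase to a conductor-like polarizable continuum model of acetonitrile at B3LYP-D3(BJ)/def2-SVP, in electronic energy, moves the barrier, counted from the reactant at its lowest located minimum, by 0.5 kcal/mol, which counts as about the same; going from the gas phase to the SMD (solvation model based on density) continuum model of acetonitrile at B3LYP-D3(BJ)/def2-SVP, in electronic energy, moves the barrier, counted from the reactant at its lowest located minimum, by 0.6 kcal/mol, which counts as about the same. Going from the gas phase to a conductor-like polarizable continuum model of toluene at B3LYP-D3(BJ)/def2-SVP, in electronic energy, moves the barrier, counted from the reactant at its lowest located minimum, by 0.2 kcal/mol, which counts as about the same; going from the gas phase to the SMD (solvation model based on density) continuum model of toluene at B3LYP-D3(BJ)/def2-SVP, in electronic energy, moves the barrier, counted from the reactant at its lowest located minimum, by 0.3 kcal/mol, which counts as about the same.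

Where does the step lead? The step has a -51.6 kcal/mol reaction energy in electronic energy between the minima at the two ends of the path at ωB97M-V/def2-TZVP//B3LYP-D3(BJ)/def2-SVP in the gas phase. It also has a -57.9 kcal/mol reaction energy in electronic energy between the minima at the two ends of the path at B3LYP-D3(BJ)/def2-SVP in the gas phase. The calculation adds a -46.1 kcal/mol reaction energy in electronic energy between the separate, relaxed molecules of the two sides at ωB97M-V/def2-TZVP//B3LYP-D3(BJ)/def2-SVP in the gas phase. The blind forecast of -50.0 kcal/mol for the reaction energy in electronic energy between the separate, relaxed molecules of the two sides at ωB97M-V/def2-TZVP//B3LYP-D3(BJ)/def2-SVP in the gas phase lies 3.9 kcal/mol under the calculated value.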